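Student: If I only see the structures, how high would I put the barrier of this fragmentation, and what would the saddle point look like?

Tutor: Let us follow a forecaster who had nothing but the drawings. On seeing the structures, the forecaster thought of a four-centre rearrangement that should get no help from orbital symmetry. It reasoned that such a process should cost a great deal of energy unless polar character softens it.

Here is what was on the page. The reactant is `C[C:1](C)([C:4]#N)[C@:5](C)(O)[CH:9]=O`. C1 is a quaternary carbon with two methyl groups and the cyano group, whose carbon is C4. Its neighbour C5 bears a methyl group, a hydroxyl group and the aldehyde carbon C9. The products are the enol `C[C:1](C)=[C:5](C)O` and `N#[C:4][CH:9]=O`. So the cyano carbon changes its partner: C1-C4 breaks, C9-C4 forms, C5-C9 breaks, and C5-C1 rises to a double bond. The four atoms C1, C4, C9 and C5 close a ring of four at the transition state.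

The forecaster argued that the two methyl groups on C1 should let that carbon tolerate positive charge. It reasoned that the departing cyano carbon could carry negative charge. In the forecaster's view the hydroxyl group on C5 would support the growing double bond, and the aldehyde carbon would be the natural place for the migrating group to land. The forecaster pictured a cyano group bridging C1 and C9. Against this softening, the forecaster reasoned that two carbon-carbon single bonds would be given up for one new one, and that no solvent would support any separation of charge. The barrier was expected to reflect both considerations.

For the geometry, the forecaster expected both partial bonds to C4 to be long. It thought that the breaking bond would be the longer of the two, since attachment at a carbonyl carbon should be advanced by then. The forecaster concluded that the saddle point should lie midway along the path.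

Now to the optimised structures, starting with the bond that lets the cyano group go. The reactant has C1-C4 measuring 1.47 Å at the reactant end of the path, and the saddle point has C1-C4 measuring 2.10 Å at the transition state. On that distance, the forecast of 2.15 Å for C1-C4 was 0.05 Å too long, which counts as a hit.

Next comes the bond that receives the cyano carbon. The calculation finds C9-C4 measuring 1.73 Å, on the way to C9-C4 measuring 1.47 Å at the product end of the path. The blind forecast of 2.05 Å for C9-C4 at the transition state was 0.32 Å too long.

The third bond of the ring is C5-C9. It goes from C5-C9 measuring 1.53 Å at the reactant end of the path to C5-C9 measuring 1.63 Å at the transition state.

How far has each bond come in electronic terms? A word on definitions: by bond order is meant the Wiberg bond order in the IAO basis, by charge the IAO charge. Counted this way, C1-C4 has covered 72% of the way to its product bond order at the transition state, and C9-C4 has covered 63% of the way to its product bond order. For the bond to the aldehyde carbon, C5-C9 has covered 17% of the way to its product bond order. As for the sequence, along the path C5-C9 lags behind C1-C4, and along the path C9-C4 changes before C5-C9. The fourth side of the ring shows a bond order of 1.01 for C5-C1 at the transition state. Over the whole set, on average the three forming and breaking bonds stand at 51% of their change in bond order. Regarding the place of the saddle point on the path, the blind forecast that the transition state would be central holds: this is a central transition state.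

What moves at the top of the hill? The structure has a single imaginary frequency of 662i cm-1. Within that mode, C1-C4 makes up 46% of the stretching of the three forming and breaking bonds in the imaginary mode, and C9-C4 makes up 42% of the stretching of the three forming and breaking bonds in the imaginary mode.

That leaves your question about the height. The convention is this: the level is B3LYP-D3(BJ)/def2-SVP in the gas phase and the energies are given in electronic energy, unless something else is named; a barrier is counted from the minimum at the reactant end of the path. The two fragments lie at a reaction energy in electronic energy between the minima at the two ends of the path at B3LYP-D3(BJ)/def2-SVP in the gas phase that comes to 23.5 kcal/mol. The climb to the four-membered ring comes out as a barrier in electronic energy above the minimum at the reactant end of the path at B3LYP-D3(BJ)/def2-SVP in the gas phase that comes to 67.8 kcal/mol. Set against that number, the blind forecast of 52.0 kcal/mol for the barrier in electronic energy above the minimum at the reactant end of the path at B3LYP-D3(BJ)/def2-SVP in the gas phase was 15.8 kcal/mol too low.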